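Let us start with what the forecaster could see. It had the drawn structures, the list of bonds that change, and the question; it had no number from any calculation. On the board we have the reactant `[H]/N=[C:3](\N)[NH:2][CH2:7][NH2:8]`, and on the other side the two fragments `[NH:2]=[CH2:7]` and `N=[C:3](N)[NH2:8]`. Reading the drawing, C3 carries an imine nitrogen, an amino group and N2. N2 is joined to the methylene carbon C7, which bears the terminal amino nitrogen N8. C3-N8 forms. N2-C3 breaks, and C7-N8 breaks as well. C7-N2 rises to a double bond. The four atoms C3, N2, C7 and N8 have to close a ring of four atoms on the way.

Now the reasoning from the structures alone. The forecaster pictured N8 swinging back onto C3 while the two old bonds give way within that ring. It reasoned that C3 should accept a nucleophile readily (a mistake, since a neutral guanidine carbon is a poor electrophile), and that N8 should be a good nucleophile. The forecaster thought the price would come from the tight cyclic arrangement, from a partial loss of conjugation at C3, and from building the new double bond at C7 while the old single bond is still partly there. It argued that the push from the amine, and the swap of one amine for another, would keep the barrier under the worst cases of such shifts. The forecaster judged bond making and bond breaking to be evenly weighted, so it expected a saddle point midway, with C3-N8 still stretched beyond a normal single bond and C7-N8 clearly elongated.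

We turn to the geometry of the optimised saddle point, bond by bond. For the new bond we find C3-N8 at 1.56 Å at the transition state, on its way to C3-N8 at 1.40 Å at the product end of the path. The blind forecast of 1.65 Å for C3-N8 at the transition state was 0.09 Å too long, which counts as a hit. For the bond from the methylene carbon to the amine, we begin with C7-N8 at 1.46 Å at the reactant end of the path and arrive at C7-N8 at 1.56 Å at the transition state. On this second distance, the forecast of 1.80 Å for C7-N8 was 0.24 Å too long. The remaining ring bond stands out, and N2-C3 at the transition state, 1.98 Å, is longer than C7-N8, 1.56 Å.

How far has each bond come? A word on the bookkeeping: the bond orders are of Wiberg's kind, in the IAO basis and the charges are IAO charges, at B3LYP-D3(BJ)/def2-SVP. By that count, C3-N8 has made 72% of its change in bond order at the transition state, and N2-C3 has made 62% of its change in bond order. In turn, C7-N8 has made 19% of its change in bond order. Over the set, the three forming and breaking bonds have made 51% of their change in bond order on average. As to where the saddle point sits, the blind forecast that the transition state would be central holds: the saddle point is central.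

How high is the climb? The convention for energies comes now: unless something else is named, an energy here is an electronic energy at ωB97M-V/def2-TZVP on geometries from B3LYP-D3(BJ)/def2-SVP in the gas phase, and a barrier is counted from the minimum at the reactant end of the path. The products lie at a reaction energy of 9.0 kcal/mol in electronic energy between the minima at the two ends of the path at ωB97M-V/def2-TZVP//B3LYP-D3(BJ)/def2-SVP in the gas phase. For the climb itself the computation yields a barrier in electronic energy above the minimum at the reactant end of the path at ωB97M-V/def2-TZVP//B3LYP-D3(BJ)/def2-SVP in the gas phase that comes to 61.6 kcal/mol. Set against that number, the blind forecast of 36.0 kcal/mol for the barrier in electronic energy above the minimum at the reactant end of the path at ωB97M-V/def2-TZVP//B3LYP-D3(BJ)/def2-SVP in the gas phase was 25.6 kcal/mol too low.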